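`C=[NH:5].O/[N:8]=[N:3]/O`

Two bonds have to be made here, N5-N8 and H5-N3, and one has to be given up: N5-H5 breaks. The partners are the imine `C=[NH:5]` and the dihydroxy diazene `O/[N:8]=[N:3]/O`. The imine nitrogen N5 carries the hydrogen H5. The diazene has N8 and N3 joined by a double bond, each nitrogen bearing a hydroxyl group. In the product `C=[N:5][N:8](O)[NH:3]O`, N5 sits on N8, the former H5 sits on N3, and N3-N8 drops to a single bond. The carbon-nitrogen double bond of the imine is drawn unchanged on both sides of the arrow. The whole event is written as `C=[NH:5].O/[N:8]=[N:3]/O>>C=[N:5][N:8](O)[NH:3]O`.

At the saddle point the reacting atoms N5, H5, N3 and N8 form a ring of four atoms. The saddle point and the minima on both sides were optimised at B3LYP-D3(BJ)/def2-SVP; every other level is a single point on those structures.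

What does it cost to bring the two molecules to that saddle point? And how far apart do the answers of the three levels lie?

A word on bookkeeping comes before any energy: energies are given in electronic energy at B3LYP-D3(BJ)/def2-SVP in the gas phase, unless something else is named, and a barrier is counted from the separated molecules.

For the height of this step, the barrier in electronic energy above the separated molecules in the gas phase, always with the saddle point and the minima on both sides as optimised at B3LYP-D3(BJ)/def2-SVP, comes to 61.7 kcal/mol at B3LYP-D3(BJ)/def2-SVP, 66.2 kcal/mol at M06-2X/def2-TZVP and 67.1 kcal/mol at ωB97M-V/def2-TZVP.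

Next come the shifts against the level of the geometries, in the same order of levels. For the one, in electronic energy in the gas phase, the change from B3LYP-D3(BJ)/def2-SVP to M06-2X/def2-TZVP//B3LYP-D3(BJ)/def2-SVP raises the barrier, counted from the separated molecules, by 4.5 kcal/mol. For the other, in electronic energy in the gas phase, the change from B3LYP-D3(BJ)/def2-SVP to ωB97M-V/def2-TZVP//B3LYP-D3(BJ)/def2-SVP raises the barrier, counted from the separated molecules, by 5.5 kcal/mol.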